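Let us begin with what the forecaster could see, and what not. It had the two reactants, `C[C:2](N)=[O:4]` and `C=[CH:3][CH2:7][NH2:5]`, and the two products, `[NH:5]=[CH2:7]` and `C=[CH:3][C:2](C)(N)[OH:4]`. It was told which bonds change. It saw no energy, no length and no bond order. You can read the same things off the drawings yourself. C3-C2 forms and H5-O4 forms. C7-C3 breaks and N5-H5 breaks. C7-N5 rises to a double bond, and C2-O4 drops to a single bond. How many atoms take part? Six: H5, N5, C7, C3, C2 and O4, and at the transition state the reacting atoms form a ring of six atoms.

How did the forecaster get from there to a barrier? The forecaster reasoned that the amino group on the carbonyl carbon deactivates it toward attack. It thought that the attacking carbon was a weak nucleophile, so that the new carbon-carbon bond would bring little stabilisation. The forecaster judged the carbon-carbon single bond that has to go to be an ordinary one, with nothing to weaken it. It reasoned that the lone pair on nitrogen could help only once the hydrogen transfer and the cleavage had come a good distance. From all this the forecaster expected a very high barrier.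

And the look of the transition state? The forecaster thought that the products would lie above the reactants in energy, and it concluded that the transition state should resemble the products. It expected the new carbon-carbon bond to be fairly short there. It expected the hydrogen to be largely handed over to oxygen. The forecaster concluded that the transition state would be late.

The energies are electronic energies at B3LYP-D3/TZVP in the gas phase, each side as the set optimised it, each molecule on its own: the energies and the saddle point come from the RGD1 data set, which assigned the saddle point to this reaction with a trained classifier and reports no path followed from it at a DFT level. Ours are the bond orders (Wiberg, IAO basis) and the IAO charges, at B3LYP-D3(BJ)/def2-SVP on the set's geometries.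

Take the geometry of the ring before anything else. What does the new carbon-carbon contact look like? The optimised saddle point has C3-C2 measuring 1.76 Å at the transition state, and the forecast of 2.05 Å for C3-C2 was 0.29 Å too long. Its bond order tells you how much of a bond that is: the calculation finds a bond order of 0.67 for C3-C2. Next, look at the hydrogen and its new partner. Here the structure shows H5-O4 measuring 1.53 Å. The forecast of 1.20 Å for H5-O4 was 0.33 Å too short. The two bonds that break come out as C7-C3 measuring 1.99 Å and N5-H5 measuring 1.07 Å.

How far has each of the four bonds come? For the two that form: C3-C2 has made 69% of its change in bond order, and H5-O4 has made 22% of its change in bond order. For the two that break: C7-C3 has made 53% of its change in bond order, and N5-H5 has made 24% of its change in bond order. Put the four numbers into one and you learn that on average the four forming and breaking bonds stand at 42% of their change in bond order. On the position of the transition state, the blind forecast that the transition state would be late does not hold: the saddle point is central.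

Now the energies. For the two sides of the equation you get a reaction energy that comes to 28.8 kcal/mol. For the back reaction there is a reverse barrier above the separate products that comes to 36.1 kcal/mol. And how high is the forward climb? The answer is a barrier of 65.0 kcal/mol above the separate reactants; the blind forecast of 50.0 kcal/mol for the barrier was 15.0 kcal/mol too low.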